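At the reactant end of the path stands a single open chain, `[CH2:1]=[C:8](/[CH:6]=[CH:4]/CCC/[CH:5]=[CH:7]/Cl)C(F)(F)F`, and both of its reacting parts belong to that one molecule. Read along the chain from its methylene end: C1 is doubly bonded to C8, C8 is singly bonded to C6, and C6 is doubly bonded to C4. C8 also carries the trifluoromethyl group. From C4 a tether of three methylene groups runs to C5, and C5 is doubly bonded to C7, which bears the chlorine atom.

The step as drawn is `FC(F)(F)[C:8](=[CH2:1])/[CH:6]=[CH:4]/CCC/[CH:5]=[CH:7]/Cl>>FC(F)(F)[C:8]1=[CH:6][C@H:4]2CCC[C@@H:5]2[C@@H:7](Cl)[CH2:1]1`. The step drawn here, read from left to right, is an intramolecular Diels-Alder reaction.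

Comparing the two sides of the drawing, two bonds form: C1-C7 and C4-C5. C7 is joined to C1 and C5 to C4, so a ring closes through C1, C8, C6, C4, C5 and C7. In the same step C8-C6 rises to a double bond, while C1-C8, C6-C4 and C7-C5 each drop to a single bond. The trifluoromethyl group stays on C8 and the chlorine atom stays on C7, and C1 remains a methylene group, now inside the ring. The drawn product holds a six-membered ring fused to a five-membered ring, and the five-membered ring contains the three methylene groups of the tether.

Unless something else is named, an energy here is an electronic energy at B3LYP-D3(BJ)/def2-SVP in the gas phase and a barrier is counted from the minimum at the reactant end of the path. Likewise, the charges are IAO charges and the bond orders are of Wiberg's kind, in the IAO basis. The path has a single stage.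

The atoms to watch are C1 and C7, and C4 and C5, the pairs drawn as bonded in the product. In the calculation, the point at 1% of the stretch of the path in which the bonds change has an electronic energy at B3LYP-D3(BJ)/def2-SVP in the gas phase of 11.6 kcal/mol above the minimum at the reactant end of the path, with 2.73 Å for C1-C7 (bond order 0.05), 2.60 Å for C4-C5 (0.06).

Where does the transition state lie? The transition state lies at 43% of the stretch of the path in which the bonds change.

How high does it stand? The climb in the calculation comes out as a 22.1 kcal/mol barrier above the minimum at the reactant end of the path, in electronic energy at B3LYP-D3(BJ)/def2-SVP in the gas phase. Beside it stands a 26.3 kcal/mol barrier above the minimum at the reactant end of the path, in electronic energy at ωB97M-V/def2-TZVP//B3LYP-D3(BJ)/def2-SVP in the gas phase.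

How far has bond formation come at the saddle point? The two forming bonds have made 35% of their change in bond order at the transition state, on average: by that measure (under 40% early, over 60% late) it is early; where it lies on the way, in per cent of the stretch, is another measure. The ring fusion at the saddle point is trans.

The bonds to read next are again C1-C7 and C4-C5. On the computed path, the point at 73% of the stretch of the path in which the bonds change has an electronic energy at B3LYP-D3(BJ)/def2-SVP in the gas phase of 6.6 kcal/mol above the minimum at the reactant end of the path, with 1.90 Å for C1-C7 (bond order 0.79), 1.95 Å for C4-C5 (0.72).

From the point at 73% of that stretch the energy has 45.8 kcal/mol yet to fall to the minimum at the product end of the path. The calculation gives a -39.2 kcal/mol reaction energy between the minima at the two ends of the path, in electronic energy at B3LYP-D3(BJ)/def2-SVP in the gas phase.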